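Notes to self on a ring that gives up its sulfur. Start from the drawing: `CC[C:6]1=[C:9](Cl)[CH2:8][S:4](=O)(=O)[CH2:5]1>>CC[C:6]([C:9](Cl)=[CH2:8])=[CH2:5].O=[S:4]=O`. The reactant is a five-membered ring of S4, C5, C6, C9 and C8, closed through the sulfur. S4 carries two oxygens and is bonded to the ring through the two methylene carbons, C5 and C8. Neither methylene bears a substituent. The ring double bond lies between C6 and C9. C6 bears the ethyl group and is bonded to C5; C9 bears the chlorine and is bonded to C8. So each methylene on sulfur has a substituted alkene carbon next to it, and the two substituents differ: the two sides of the ring are different, ethyl on one and chlorine on the other.

Now count what has to happen to reach the products. The sulfur leaves with both of its oxygens as `O=[S:4]=O`, so C8-S4 and C5-S4 break, and two bonds break in this one step. Take S4 out and a chain of four carbons remains, C8, C9, C6 and C5 in that sequence, with a methylene at each end. No new link between carbons is needed, as all three carbon-carbon connections of the chain are already in the ring. What changes is where the double bonds lie: C8-C9 rises to a double bond, C6-C5 rises to a double bond, and C9-C6 drops to a single bond. The result is the diene `[CH2:8]=[C:9](Cl)[C:6](=[CH2:5])CC`, with C5 and C8 as its terminal methylene groups, the ethyl group still on C6 and the chlorine still on C9. One molecule goes in and two come out. How high is the barrier to this extrusion?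

No structure was relaxed in a solvent: each number there rests on single points at the gas-phase geometries and is set against the gas phase; energies are electronic, at B3LYP-D3(BJ)/def2-SVP, the barrier counted from the minimum at the reactant end of the path; 0.5 kcal/mol or less counts as about the same. For the loss of sulfur dioxide from this ring, the calculation gives a barrier of 20.2 kcal/mol in the gas phase. With the conductor-like model, acetonitrile raises the barrier by 1.4 kcal/mol; toluene raises it by 0.9 kcal/mol. With SMD, acetonitrile raises the barrier by 1.6 kcal/mol; toluene raises it by 1.1 kcal/mol. For each solvent the two continuum models, the conductor-like one and SMD, give barriers within 0.5 kcal/mol of each other. By charge is meant the IAO charge. The labelled atoms are the sulfur S4 and the ring carbons C5, C6, C8 and C9: C8-S4 and C5-S4 break, C8-C9 and C6-C5 rise to double bonds, and C9-C6 drops to a single bond. The labelled atoms bear 0.65 e less charge, whatever its sign, at the transition state than at the reactant end of the path. In every 100 steps computed alike whose labelled atoms bear over 0.10 e less charge, signs aside, at the transition state, acetonitrile in the conductor-like model lowers the barrier in 31, raises it in 33 and leaves it about the same in 36: this step belongs to the 33 with the higher barrier; in SMD acetonitrile raises this step's barrier. With the geometries unchanged, a better level, ωB97M-V/def2-TZVP, gives this step a gas-phase barrier of 35.3 kcal/mol.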